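Which end of the azide `COC[N:5]=[N+:8]=[N-:1]` bonds to which carbon of the alkene `C[C:3](C)=[CH:9]OC(F)(F)F`, and does the calculation separate the two orientations?

The answer begins with the drawn atoms. In the azide, N5 carries the methoxymethyl group, N8 is the central nitrogen and N1 is the terminal one. In the alkene, C3 holds two methyl groups, and C9 holds one hydrogen and the trifluoromethoxy group. The azide brings three nitrogens in a row and the alkene brings two carbons, and the new ring takes in all five. N5 can bond to C3 while N1 bonds to C9, or N5 can bond to C9 while N1 bonds to C3. Each new bond joins a nitrogen to a carbon, and N8 gains no new partner on either path.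

The methyl-bearing carbon at substituted nitrogen path, `COC[N:5]=[N+:8]=[N-:1].C[C:3](C)=[CH:9]OC(F)(F)F>>COC[N:5]1[N:8]=[N:1][C@H:9](OC(F)(F)F)[C:3]1(C)C`, forms N5-C3 and N1-C9. The methyl-bearing carbon at terminal nitrogen path, `COC[N:5]=[N+:8]=[N-:1].C[C:3](C)=[CH:9]OC(F)(F)F>>COC[N:5]1[N:8]=[N:1][C:3](C)(C)[C@H:9]1OC(F)(F)F`, forms N5-C9 and N1-C3. In each, C3-C9 drops to a single bond and N5-N8 drops to a single bond. Two questions then stand open. Is one barrier clear of the other? What differs between the two transition states?

At each transition state the reacting atoms form a ring of five atoms. Bond orders are Wiberg bond orders in the IAO basis and charges are IAO charges, at B3LYP-D3(BJ)/def2-SVP. As to the place along the path, the transition state is early in both paths.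

Now the barriers. Here the level is ωB97M-V/def2-TZVP//B3LYP-D3(BJ)/def2-SVP in the gas phase, energies are told in electronic energy and a barrier is measured from the separated molecules, save where something else is named. Side by side, the barrier in electronic energy above the separated molecules at ωB97M-V/def2-TZVP//B3LYP-D3(BJ)/def2-SVP in the gas phase on the methyl-bearing carbon at terminal nitrogen path, 21.7 kcal/mol, and that on the methyl-bearing carbon at substituted nitrogen path, 22.5 kcal/mol, are about the same. Stated as a gap, the barrier in electronic energy above the separated molecules at ωB97M-V/def2-TZVP//B3LYP-D3(BJ)/def2-SVP in the gas phase of the methyl-bearing carbon at substituted nitrogen path and that of the methyl-bearing carbon at terminal nitrogen path lie 0.8 kcal/mol apart, which counts as about the same. The methyl-bearing carbon at terminal nitrogen path and the methyl-bearing carbon at substituted nitrogen path lie too close to name a winner.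

How evenly do the two new bonds form at the transition states? The synchronicity at the transition state of the methyl-bearing carbon at substituted nitrogen path, 0.93, is larger than that at the transition state of the methyl-bearing carbon at terminal nitrogen path, 0.87. Across the fork, the two paths are about the same in the mean share of their change in bond order that the two forming bonds have made and the charge on N5, all at the transition state.

What charge do N1, C3 and C9 carry at the saddle points? One saddle point carries -0.16 e on N1 at the transition state of the methyl-bearing carbon at substituted nitrogen path, 0.07 e on C3 and 0.00 e on C9. The rival saddle point carries -0.18 e on N1 at the transition state of the methyl-bearing carbon at terminal nitrogen path, 0.06 e on C9 and 0.02 e on C3.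

The two rings differ as products: C3 stands beside N5 in `COC[N:5]1[N:8]=[N:1][C@H:9](OC(F)(F)F)[C:3]1(C)C`, and C9 stands beside N5 in `COCN1N=NC(C)(C)[C@H]1OC(F)(F)F`. For these two products, the reaction energy in electronic energy between the separate, relaxed molecules of the two sides at ωB97M-V/def2-TZVP//B3LYP-D3(BJ)/def2-SVP in the gas phase on the methyl-bearing carbon at terminal nitrogen path, -36.5 kcal/mol, is lower than that on the methyl-bearing carbon at substituted nitrogen path, -32.5 kcal/mol.

One comparison of barriers remains: the barrier in electronic energy above the separated molecules at B3LYP-D3(BJ)/def2-SVP in the gas phase on the methyl-bearing carbon at terminal nitrogen path, 14.3 kcal/mol, is lower than that on the methyl-bearing carbon at substituted nitrogen path, 16.2 kcal/mol.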